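Right, the drawing comes first. The reaction is `C[C:3]#[N+:6][N-:7]c1ccccc1.c1csc([C:9]#[CH:8])c1>>C[c:3]1[n:6][n:7](-c2ccccc2)[cH:8][c:9]1-c1cccs1`. I read the left partner. C3 carries a methyl group and is drawn triple-bonded to N6. N6 carries the formal plus charge and has no substituent. N7 carries the formal minus charge and a phenyl group. Now the right partner. C9 carries a thiophene ring, joined through the ring carbon next to the sulfur. C8 is the terminal carbon of the triple bond, and it carries one hydrogen. C9-C8 is drawn triple as well.

Now the bonds. Two bonds form: C3-C9 and N7-C8. The product holds a new ring of five atoms. Its members are C3, N6, N7, C8 and C9. The drawing fixes which end of the triple bond goes where. C9 joins C3, so the methyl group and the thiophene ring end up on neighbouring ring carbons. C8 joins N7, so the hydrogen and the phenyl group also end up on neighbouring ring atoms. C3-N6 and C9-C8 both stand inside the new ring on the right. The product is drawn with no formal charges at all.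

I can name the step now. The step drawn here, read from left to right, is a 1,3-dipolar cycloaddition of a nitrile imine to an alkyne.

Before any energy I fix my terms. The level is B3LYP-D3(BJ)/def2-SVP in the gas phase and the energies are given in electronic energy, unless something else is named; a barrier is counted from the complex of the two partners. Bond orders are Wiberg bond orders in the IAO basis.

Three things are open for me: where the transition state lies, how high it stands, and how far the bond changes have come there. I take them one at a time.

Where does the transition state lie? The transition state comes at 24% of the stretch of the path in which the bonds change.

How high is the barrier? The calculation gives a 13.3 kcal/mol barrier at B3LYP-D3(BJ)/def2-SVP in the gas phase, in electronic energy, above the complex of the two partners. Beside it stands a 14.5 kcal/mol barrier at ωB97M-V/def2-TZVP//B3LYP-D3(BJ)/def2-SVP in the gas phase, in electronic energy, above the complex of the two partners.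

How far have the bond changes come at the transition state? Judged by how far the bond changes have come at the transition state, 17% on average (under 40% early, over 60% late), the transition state is early; the per cent of the stretch says where it lies on the way, which is another measure.

What do C3-C9 and N7-C8 measure at that point? 24% of the way along the stretch of the path in which the bonds change the electronic energy at B3LYP-D3(BJ)/def2-SVP in the gas phase lies 13.3 kcal/mol above the complex of the two partners; C3-C9 measures 2.36 Å (bond order 0.20), N7-C8 measures 2.29 Å (0.23).

I note the shape of the path and move on. The path has a single stage.

I keep my eye on the same two pairs, C3 with C9 and N7 with C8, and go to the far part of the stretch. 97% of the way along the stretch of the path in which the bonds change the electronic energy at B3LYP-D3(BJ)/def2-SVP in the gas phase lies 69.3 kcal/mol below the complex of the two partners; C3-C9 measures 1.48 Å (bond order 1.16), N7-C8 measures 1.49 Å (1.14).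

At 97% of that stretch the path is not yet at its end: the energy there lies 27.7 kcal/mol above the minimum at the product end of the path. The calculation puts the step at a reaction energy of -97.0 kcal/mol at B3LYP-D3(BJ)/def2-SVP in the gas phase, in electronic energy, between the minima at the two ends of the path.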